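What the forecaster could see was the drawn step and the bonds that change in it: `O=C(Nc1cccnc1)N1CCc2c1cc(Cl)c([S@@:4]([CH2:2][CH:1]=[CH2:6])=[O:7])c2Cl>>c1(c(c(Cl)c2CCN(c2c1)C(Nc1cccnc1)=O)[S:4][O:7][CH2:6][CH:1]=[CH2:2])Cl`. What it could not see was any number from the calculation, neither an energy nor a distance. The drawing itself can be read plainly. In the reactant, sulfur S4 carries O7, the aryl ring and the allyl group, which is attached through C2. C1 links C2 to the terminal alkene carbon C6. Two chlorines flank the sulfur on the ring, and a urea joined to a pyridine ring stands at the other side of the molecule. In the product, S4 keeps O7 and the aryl ring, S4-O7 has dropped to a single bond, O7 is bonded to C6, and the alkene double bond lies between C1 and C2. C6-O7 forms and C2-S4 breaks.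

The drawing shows a [2,3]-sigmatropic shift of an allyl sulfoxide.

From these structures alone the forecaster reasoned that the allylic sulfur-carbon bond was weak. It argued that the charge separation of the sulfoxide should help O7 act as a nucleophile toward C6. Both features should keep the barrier down. The two chlorines should stabilise the developing sulfenate sulfur and lower the barrier slightly against a simple aryl allyl sulfoxide. The remote urea and pyridine parts should matter little. The forecaster pictured C2-S4 as long at the saddle point because of a large sulfur and a weak bond. The forecaster expected C6-O7 to be fairly long there too but clearly bonding.

A neural network potential named OrbMol v2 provided the energies and geometries. Counting starts at the starting minimum, with gas-phase electronic energy.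

The height of the climb comes first. The computation shows a barrier of 23.1 kcal/mol. The blind forecast of 20.0 kcal/mol for the barrier turned out 3.1 kcal/mol too low. For the step as a whole, the computed energies show a -5.2 kcal/mol reaction energy between the path's two minima. The path began from one starting conformer.

Next comes the saddle point itself. GFN2-xTB yielded the bond orders, of Wiberg's kind. The two drawn bonds appear there as C6-O7 with a bond order of 0.34 at the transition state and C2-S4 with a bond order of 0.36. Around them the computed structure shows C1-C2 with a bond order of 1.50, C6-C1 with a bond order of 1.44 and S4-O7 with a bond order of 1.63.

Now the distances, taken one bond at a time. The reactant has C2-S4 at 1.84 Å at the path's start, and the saddle point shows C2-S4 at 2.41 Å at the saddle point. The guess of 2.35 Å for C2-S4 was 0.06 Å too short. The product has C6-O7 at 1.44 Å at the product end, and the saddle point shows C6-O7 of length 2.00 Å in the transition state. The guess of 2.05 Å for C6-O7 ended up 0.05 Å too long. The potential was fitted to ωB97M-V in def2-TZVPD. The energy of the saddle point was lowered by three tenths of a kcal/mol, to agree with DFT on like steps. The gas-phase reaction energy does not settle the direction: in solution an allylic sulfoxide is usually more stable than its sulfenate, though less so with an electron-poor ring on sulfur.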